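`C/[C-:2]=[C:1](\N)[N@H+:7](N)[CH2:4]C`

The reactant carries a methyl group on the negatively charged carbon C2 and an ethyl group, attached through its methylene carbon C4, on the positively charged nitrogen N7, and the reaction as drawn is `C/[C-:2]=[C:1](\N)[N@H+:7](N)[CH2:4]C>>C/[C:2](=[C:1](\N)[NH:7]N)[CH2:4]C`. In this step, as in every member of its class, a carbon-carbon bond forms and a carbon-nitrogen bond breaks; the members are steps that start from one molecule, all from a public data set and recomputed here. The class takes in which changing bonds share an atom and leaves out all else in a structure; in size the members go up to 10 non-hydrogen atoms.

The reactant `C/[C-:2]=[C:1](\N)[N@H+:7](N)[CH2:4]C` is a single open-chain molecule with two formal charges of opposite sign. C2 bears the formal negative charge and a methyl group, and it is doubly bonded to C1. C1 stands between the two charged atoms and also bears an amino group. N7 bears the formal positive charge and has four different substituents: C1, a hydrogen, a second amino group joined through a nitrogen-nitrogen bond, and the ethyl group. The configuration at N7 is defined in the drawing. C2 and N7 are both bonded to C1, and C4 stands on N7, which places N7 and C1 between C4 and C2 in the chain of reacting atoms. In this step the C4-N7 bond breaks and the C4-C2 bond forms, which transfers the ethyl group from N7 to C2. The product `C[CH2:4]/[C:2](C)=[C:1](/N)[NH:7]N` has no formal charges: its new bond is C4-C2, C2 now bears an ethyl group beside its methyl group, and N7 is a neutral nitrogen bearing a hydrogen and the amino group.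

In this class one molecule passes through the saddle point; its barriers here are measured from the minimum at the reactant end of the path, at B3LYP-D3(BJ)/def2-SVP, on that level's own geometries and harmonic frequencies, the gas ideal at 1 atm, 298.15 K. To reach a free energy of activation the electronic barrier is corrected for zero-point energy, for thermal enthalpy and, through minus the temperature times its change, for entropy. In free energy the barrier of this step reads 40.7 kcal/mol, in electronic energy 42.3 kcal/mol: they differ by the correction, -1.6 kcal/mol. Over 135 counted steps of the class: a median correction of -1.6 kcal/mol, -3.1 kcal/mol to -0.2 kcal/mol for four in five; this step's correction lies inside that range. To estimate a further step of this class, take 1.6 kcal/mol off its electronic barrier and expect to be within 1.5 kcal/mol, as for at least four in five counted steps. Checked on this step itself: 40.7 kcal/mol from the rule, 40.7 kcal/mol from the calculation, a distance of 0.0 kcal/mol, inside the margin.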